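`[H]/N=[C:5](/[O:3][C:6]#N)[O:9]C`

Three bonds carry this step: O9-C6 forms, O3-C6 breaks and C5-O9 breaks. The starting material is `[H]/N=[C:5](/[O:3][C:6]#N)[O:9]C`. In it the central carbon C5 holds an imine nitrogen, a methoxy oxygen O9 and a second oxygen O3, and O3 in turn carries the cyano carbon C6. The cyano group has to leave O3 and arrive on O9, while O9 lets go of C5. What remains around C5 is `N=[C:5]=[O:3]`, in which C5-O3 rises to a double bond, and the methoxy oxygen departs with its new cyano group as `C[O:9][C:6]#N`. One molecule becomes two.

At the saddle point the reacting atoms C5, O3, C6 and O9 form a ring of four atoms. The saddle point and the minima on both sides of it were optimised at B3LYP-D3(BJ)/def2-SVP in the gas phase; the other levels named below are single points on those structures.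

For somebody planning chemistry around this compound, the open questions are plain ones. How high is the barrier for passing the cyano group across that four-atom ring? What does each level make of the same saddle point? How much energy separates the two ends of the path?

A word on conventions comes in here: energies are given in electronic energy at B3LYP-D3(BJ)/def2-SVP in the gas phase, unless something else is named, and a barrier is counted from the minimum at the reactant end of the path.

For the climb to the saddle point, with the saddle point and the minima on both sides kept as optimised at B3LYP-D3(BJ)/def2-SVP, the barrier in electronic energy above the minimum at the reactant end of the path in the gas phase comes to 57.5 kcal/mol at B3LYP-D3(BJ)/def2-SVP, 60.8 kcal/mol at M06-2X/def2-TZVP and 58.0 kcal/mol at ωB97M-V/def2-TZVP.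

Now the reaction energies. At the geometry's own level the calculation finds a -9.0 kcal/mol reaction energy in electronic energy between the minima at the two ends of the path at B3LYP-D3(BJ)/def2-SVP in the gas phase. Next stands a -7.6 kcal/mol reaction energy in electronic energy between the minima at the two ends of the path at M06-2X/def2-TZVP//B3LYP-D3(BJ)/def2-SVP in the gas phase. The third value is a -9.0 kcal/mol reaction energy in electronic energy between the minima at the two ends of the path at ωB97M-V/def2-TZVP//B3LYP-D3(BJ)/def2-SVP in the gas phase.

That leaves the shifts in the barrier against the geometry's own level, taken in the same order. Going from B3LYP-D3(BJ)/def2-SVP to M06-2X/def2-TZVP//B3LYP-D3(BJ)/def2-SVP, in electronic energy in the gas phase, raises the barrier, counted from the minimum at the reactant end of the path, by 3.3 kcal/mol. Going from B3LYP-D3(BJ)/def2-SVP to ωB97M-V/def2-TZVP//B3LYP-D3(BJ)/def2-SVP, in electronic energy in the gas phase, moves the barrier, counted from the minimum at the reactant end of the path, by 0.4 kcal/mol, which counts as about the same.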